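`CC[S@:5]([CH2:9][CH3:7])=[N:3]S(=O)(=O)CC(=O)OC`

Start with the sulfur, S5, in `CC[S:5]([CH2:9][CH3:7])=[N:3]S(=O)(=O)CC(=O)OC`: it carries two ethyl groups and a double bond to N3. N3 in turn carries a sulfonyl group, and past the sulfonyl sulfur comes a methylene next to a methyl ester. In one of the ethyl groups, C9 is the carbon on S5 and C7 is the methyl end, and H7 is one of the three hydrogens on C7.

The step as drawn is `CC[S@:5]([CH2:9][CH3:7])=[N:3]S(=O)(=O)CC(=O)OC>>[CH2:7]=[CH2:9].CC[S:5][NH:3]S(=O)(=O)CC(=O)OC`. As drawn, from left to right, this step is a syn elimination of a sulfilimine over five centres, the nitrogen taking the beta hydrogen, giving an alkene and a sulfenamide.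

Reading the two sides bond by bond, H7-N3 forms, while H7-C7 and C9-S5 break, S5-N3 drops to a single bond, and C7-C9 rises to a double bond. Those two carbons leave as `C=C`. The other ethyl group stays on S5 and the sulfonyl group stays on N3, which gives `CCSNS(=O)(=O)CC(=O)OC`.

A chemist looking at this step wants a number for the climb. How high is the saddle point, what is the balance between the two sides, and how much do those numbers depend on the level used? The saddle point and the minima on both sides were optimised at B3LYP-D3(BJ)/def2-SVP, and every other level here is a single point on those structures.

The setting, unless another is named: electronic energy, B3LYP-D3(BJ)/def2-SVP, the gas phase, with a barrier measured from the reactant at its lowest located minimum. Beginning with the level that found the structures, the calculation gives the step a barrier of 22.0 kcal/mol in electronic energy above the reactant at its lowest located minimum at B3LYP-D3(BJ)/def2-SVP in the gas phase. The balance of the two ends is a reaction energy that comes to 2.2 kcal/mol in electronic energy between the separate, relaxed molecules of the two sides at B3LYP-D3(BJ)/def2-SVP in the gas phase.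

What does M06-2X/def2-TZVP make of the same structures? This single point gives the step a barrier of 31.7 kcal/mol in electronic energy above the reactant at its lowest located minimum at M06-2X/def2-TZVP//B3LYP-D3(BJ)/def2-SVP in the gas phase. The balance of the two ends stands as a reaction energy that comes to 5.8 kcal/mol in electronic energy between the separate, relaxed molecules of the two sides at M06-2X/def2-TZVP//B3LYP-D3(BJ)/def2-SVP in the gas phase. In electronic energy in the gas phase, the change from B3LYP-D3(BJ)/def2-SVP to M06-2X/def2-TZVP//B3LYP-D3(BJ)/def2-SVP raises the barrier, counted from the reactant at its lowest located minimum, by 9.7 kcal/mol.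

The last single point on those structures gives the step a barrier of 28.2 kcal/mol in electronic energy above the reactant at its lowest located minimum at ωB97X-D/6-311+G(d,p)//B3LYP-D3(BJ)/def2-SVP in the gas phase. The balance of the two ends is a reaction energy that comes to 0.7 kcal/mol in electronic energy between the separate, relaxed molecules of the two sides at ωB97X-D/6-311+G(d,p)//B3LYP-D3(BJ)/def2-SVP in the gas phase. In electronic energy in the gas phase, the change from B3LYP-D3(BJ)/def2-SVP to ωB97X-D/6-311+G(d,p)//B3LYP-D3(BJ)/def2-SVP raises the barrier, counted from the reactant at its lowest located minimum, by 6.2 kcal/mol.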